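How high is the barrier on this ring? We turn to the drawing.

`[O-][N+]([c:8]1[c:2](nc(C)nc1SC#N)[N:5]1[CH2:6][CH2:9][CH2:7][CH2:3][C@H:4]1[CH3:1])=O`

N5 joins the pyrimidine at C2, C8 next door carries the nitro group, and the carbon beyond C8 carries the thiocyanate. The saturated ring runs N5-C4-C3-C7-C9-C6 and closes back on N5, with methyl C1 on C4. Those ring atoms are the moving part, and the pyrimidine sits outside it. The motion is a piperidine ring passing out of its chair. We take every number on this board from one calculation. Both energies and geometries rest on OrbMol v2 (a neural network potential).

The forecaster saw N5 feeding into an electron-poor pyrimidine with a nitro group on C8, took that nitrogen to be almost flat, and reasoned that C1 sat axial to escape the aryl ring. It judged the contacts of the axial methyl across the ring to be mild, so the starting chair seemed comfortable, with little to gain by leaving. Taking a plain saturated ring of this kind as its yardstick, it argued that a flattened nitrogen would bring down both the barrier and the twist form, since the torsions around N5 already carried some strain and that end had less eclipsing to build up. It thought the twist-boat could hold C1 pseudo-axial, clear of the pyrimidine, so the relief would carry over and the end point would sit fairly low. The nitro group on C8 pushed the amino group out of the ring plane, but the forecaster counted this crowding at both ends and let it largely cancel, perhaps tipping slightly towards the twist form. It dismissed the remote thiocyanate and the methyl on the pyrimidine as having no meaningful effect.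

Now we walk the path itself. In the chair, C1 on C4 is axial. The path starts from this chair, which need not be the lower one. A chair lies at the start and a twist-boat at the end. The sum of the three bond angles at N5 moves from about 360° through 360° at the saddle point to about 360°. The tilt about C2-N5, counted from flat, is about 20° at the transition state. Values are gas-phase electronic energy, measured from the starting minimum, where nothing else is named. Between the two shapes the path crosses a saddle point 10.7 kcal/mol above the start in electronic energy. The path started from one starting conformer. On the barrier in electronic energy the forecaster offered 9.0 kcal/mol, which is 1.7 kcal/mol too low. The end lies 2.2 kcal/mol above the start in electronic energy. On end minus start in electronic energy the forecaster gave 4.0 kcal/mol, which is 1.8 kcal/mol too high. We also write down a free energy barrier of 11.5 kcal/mol at 298 K (low modes after Grimme). In free energy at 298 K the end lies at 2.6 kcal/mol against the start. The twist-boat sits behind a barrier of 8.5 kcal/mol in electronic energy for the way back. The potential mimics ωB97M-V with def2-TZVPD. We stop the board at the twist-boat. This is the first leg of a ring inversion; the way on to the other chair was not computed.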